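`[CH2:3]=[S+:5][O-:2].C[C:8](C)=[CH:9]c1cccnc1`

I start with what sits where. Two methyl groups sit on C8. C9 carries one hydrogen and the pyridine ring. In the small partner, C3 is a methylene end bonded to S5, and S5 also bears O2, with a formal plus on S5 and a formal minus on O2. Here is the step as drawn: `[CH2:3]=[S+:5][O-:2].C[C:8](C)=[CH:9]c1cccnc1>>C[C:8]1(C)[CH2:3][S:5][O:2][C@H:9]1c1cccnc1`. As drawn, from left to right, this step is a 1,3-dipolar cycloaddition of a sulfine (a thiocarbonyl oxide) to an alkene. I commit to the bonds. C3-C8 forms. O2-C9 forms. C3-S5 drops to a single bond, and C8-C9 drops to a single bond. The reacting atoms form a ring of five atoms, endo, at the transition state.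

Now, how high should this climb be, and how far down should it end? The forecaster reasoned that a dipole with a sulfur centre should be reasonably reactive. It expected the quaternary carbon being built at C8 to raise the barrier above that of a terminal alkene. The forecaster argued that two new single bonds replacing two pi bonds should put the product clearly downhill. It expected the lost delocalization of the dipole to temper that gain. The weak sulfur-oxygen bond in the ring and the quaternary centre should temper it further.

I need a common footing before any energy: the level is ωB97M-V/def2-TZVP//B3LYP-D3(BJ)/def2-SVP in the gas phase and the energies are given in electronic energy, unless something else is named; a barrier is counted from the separated molecules. I go to the saddle point now. The calculation gives a 22.5 kcal/mol barrier in electronic energy above the separated molecules at ωB97M-V/def2-TZVP//B3LYP-D3(BJ)/def2-SVP in the gas phase. On that climb, the blind forecast of 21.0 kcal/mol for the barrier in electronic energy above the separated molecules at ωB97M-V/def2-TZVP//B3LYP-D3(BJ)/def2-SVP in the gas phase came out 1.5 kcal/mol too low, which counts as a hit.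

Next question: what does the method do to this one saddle point? Keeping the structures of the saddle point and of the minima on both sides as B3LYP-D3(BJ)/def2-SVP gave them, the barrier in electronic energy above the separated molecules in the gas phase is 10.5 kcal/mol at B3LYP-D3(BJ)/def2-SVP, 15.8 kcal/mol at M06-2X/6-31G(d), 22.0 kcal/mol at M06-2X/def2-TZVP, 17.6 kcal/mol at PBE0-D3(BJ)/def2-TZVP and 22.5 kcal/mol at ωB97M-V/def2-TZVP. I set each one against the starting method. In electronic energy in the gas phase, the change from B3LYP-D3(BJ)/def2-SVP to M06-2X/6-31G(d)//B3LYP-D3(BJ)/def2-SVP raises the barrier, counted from the separated molecules, by 5.2 kcal/mol. Then, in electronic energy in the gas phase, the change from B3LYP-D3(BJ)/def2-SVP to M06-2X/def2-TZVP//B3LYP-D3(BJ)/def2-SVP raises the barrier, counted from the separated molecules, by 11.4 kcal/mol. And in electronic energy in the gas phase, the change from B3LYP-D3(BJ)/def2-SVP to PBE0-D3(BJ)/def2-TZVP//B3LYP-D3(BJ)/def2-SVP raises the barrier, counted from the separated molecules, by 7.1 kcal/mol.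

Solvent comes last, and I take the four continuum models one by one. Going from the gas phase to a conductor-like polarizable continuum model of acetonitrile at B3LYP-D3(BJ)/def2-SVP, in electronic energy, moves the barrier, counted from the separated molecules, by 0.5 kcal/mol, which counts as about the same. Then, going from the gas phase to the SMD (solvation model based on density) continuum model of acetonitrile at B3LYP-D3(BJ)/def2-SVP, in electronic energy, moves the barrier, counted from the separated molecules, by 0.0 kcal/mol, which counts as about the same. Next, going from the gas phase to a conductor-like polarizable continuum model of toluene at B3LYP-D3(BJ)/def2-SVP, in electronic energy, moves the barrier, counted from the separated molecules, by 0.4 kcal/mol, which counts as about the same. And going from the gas phase to the SMD (solvation model based on density) continuum model of toluene at B3LYP-D3(BJ)/def2-SVP, in electronic energy, moves the barrier, counted from the separated molecules, by 0.5 kcal/mol, which counts as about the same.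

Now, where does the step land? The path closes at a -30.7 kcal/mol reaction energy in electronic energy between the minima at the two ends of the path at ωB97M-V/def2-TZVP//B3LYP-D3(BJ)/def2-SVP in the gas phase. The geometry's method gives a -35.9 kcal/mol reaction energy in electronic energy between the minima at the two ends of the path at B3LYP-D3(BJ)/def2-SVP in the gas phase. The separated molecules show a -35.9 kcal/mol reaction energy in electronic energy between the separate, relaxed molecules of the two sides at ωB97M-V/def2-TZVP//B3LYP-D3(BJ)/def2-SVP in the gas phase. The blind forecast of -24.0 kcal/mol for the reaction energy in electronic energy between the separate, relaxed molecules of the two sides at ωB97M-V/def2-TZVP//B3LYP-D3(BJ)/def2-SVP in the gas phase came out 11.9 kcal/mol too high.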